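Two bonds have to be made in `Cl[c:9]1o[cH:6][cH:3][cH:4]1.c1coc(C[CH:8]=[O:7])c1>>Cl[C@:9]12O[C@H:6]([CH:3]=[CH:4]1)[O:7][C@H:8]2Cc1ccco1`: C9-C8 and C6-O7. C9 is the ring carbon that carries the chlorine, C6 is the ring carbon on the other side of the ring oxygen, and C8 and O7 are the carbon and oxygen of the aldehyde group on the second molecule. What else has to give way? C8-O7 drops to a single bond, C9-C4 and C3-C6 each drop to a single bond, and C4-C3 rises to a double bond. As drawn, from left to right, this step is a hetero-Diels-Alder reaction of a diene with a heterodienophile. At the transition state the reacting atoms form a ring of six atoms, and the shape is exo. How high is the barrier, then, and which of its several correct values do you quote?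

One convention comes first: energies are given in electronic energy at ωB97M-V/def2-TZVP//B3LYP-D3(BJ)/def2-SVP in the gas phase and a barrier is counted from the separated molecules, unless something else is named. The calculation gives a barrier that comes to 24.1 kcal/mol above the separated molecules, in electronic energy at ωB97M-V/def2-TZVP//B3LYP-D3(BJ)/def2-SVP in the gas phase. Now walk with me from one kind of energy to the next. Take the zero-point energy along and you reach a barrier that comes to 25.8 kcal/mol above the separated molecules, in electronic energy with zero-point energy at ωB97M-V/def2-TZVP//B3LYP-D3(BJ)/def2-SVP in the gas phase. What comes after that? You arrive at a barrier that comes to 25.0 kcal/mol above the separated molecules, in enthalpy at ωB97M-V/def2-TZVP//B3LYP-D3(BJ)/def2-SVP in the gas phase. The enthalpy of activation is the enthalpy difference between the transition state and the reactants. And free energy? Here you read a barrier that comes to 39.4 kcal/mol above the separated molecules, in free energy (harmonic, 1 atm) at ωB97M-V/def2-TZVP//B3LYP-D3(BJ)/def2-SVP in the gas phase. Treat the low modes another way and you have a barrier that comes to 39.9 kcal/mol above the separated molecules, in free energy (low modes after Grimme, 1 atm) at ωB97M-V/def2-TZVP//B3LYP-D3(BJ)/def2-SVP in the gas phase. Now the standard state. The harmonic treatment gives a barrier that comes to 37.5 kcal/mol above the separated molecules, in free energy (harmonic, 1 M) at ωB97M-V/def2-TZVP//B3LYP-D3(BJ)/def2-SVP in the gas phase. The treatment of low modes gives a barrier that comes to 38.1 kcal/mol above the separated molecules, in free energy (low modes after Grimme, 1 M) at ωB97M-V/def2-TZVP//B3LYP-D3(BJ)/def2-SVP in the gas phase.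

Next, keep the geometries and vary the level. What does each one give? On the geometries optimised at B3LYP-D3(BJ)/def2-SVP, the saddle point's and those of the minima on both sides, the barrier in electronic energy above the separated molecules in the gas phase comes to 22.5 kcal/mol at B3LYP-D3(BJ)/def2-SVP, 28.4 kcal/mol at B3LYP/6-31G(d), 26.1 kcal/mol at B3LYP-D3(BJ)/def2-TZVP, 27.9 kcal/mol at ωB97X-D/def2-TZVP and 24.1 kcal/mol at ωB97M-V/def2-TZVP. Set against the geometry's own level, in electronic energy in the gas phase, the change from B3LYP-D3(BJ)/def2-SVP to B3LYP/6-31G(d)//B3LYP-D3(BJ)/def2-SVP raises the barrier, counted from the separated molecules, by 5.9 kcal/mol. Then, in electronic energy in the gas phase, the change from B3LYP-D3(BJ)/def2-SVP to B3LYP-D3(BJ)/def2-TZVP//B3LYP-D3(BJ)/def2-SVP raises the barrier, counted from the separated molecules, by 3.6 kcal/mol. And in electronic energy in the gas phase, the change from B3LYP-D3(BJ)/def2-SVP to ωB97X-D/def2-TZVP//B3LYP-D3(BJ)/def2-SVP raises the barrier, counted from the separated molecules, by 5.4 kcal/mol.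

What does a continuum solvent do to the barrier? Going from the gas phase to a conductor-like polarizable continuum model of acetonitrile at B3LYP-D3(BJ)/def2-SVP, in electronic energy, moves the barrier, counted from the separated molecules, by 0.5 kcal/mol: the two values count as about the same. Next, going from the gas phase to the SMD (solvation model based on density) continuum model of acetonitrile at B3LYP-D3(BJ)/def2-SVP, in electronic energy, moves the barrier, counted from the separated molecules, by 0.3 kcal/mol: the two values count as about the same. Then, going from the gas phase to a conductor-like polarizable continuum model of toluene at B3LYP-D3(BJ)/def2-SVP, in electronic energy, moves the barrier, counted from the separated molecules, by 0.3 kcal/mol: the two values count as about the same. And going from the gas phase to the SMD (solvation model based on density) continuum model of toluene at B3LYP-D3(BJ)/def2-SVP, in electronic energy, moves the barrier, counted from the separated molecules, by 0.3 kcal/mol: the two values count as about the same.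

Where does the step lead? The step has an 8.5 kcal/mol reaction energy between the minima at the two ends of the path, in electronic energy at B3LYP-D3(BJ)/def2-SVP in the gas phase. The step has a 2.5 kcal/mol reaction energy between the minima at the two ends of the path, in electronic energy at ωB97M-V/def2-TZVP//B3LYP-D3(BJ)/def2-SVP in the gas phase.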